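The two partners are `[CH2:9]=[CH:5]C` and `N[CH:6](O)[OH:1]`. In the alkene, C5 carries a methyl group and C9 is the unsubstituted methylene end. In the other molecule, C6 carries an amino group, a hydroxyl group that takes no part, the hydrogen H6, and the oxygen O1, which in turn carries H1. The products are `N[C:6](=[O:1])O` and `C[CH2:5][CH3:9]`. Two hydrogens therefore cross from one molecule to the other. C5-H6 forms and C9-H1 forms. H6-C6 breaks and H1-O1 breaks. C6-O1 rises to a double bond, and C5-C9 drops to a single bond. The reacting atoms C6, O1, H1, C9, C5 and H6 make up a ring of six atoms at the transition state.

From the structures, the forecaster reasoned that the two hydrogens differ in character. It reasoned that H1 on oxygen would leave as a proton, while H6 should leave like a hydride, pushed by the lone pairs of the heteroatoms on C6. The forecaster argued that a proton arriving at C9 would leave positive character on C5, where the methyl group could stabilise it. It therefore expected the making of C9-H1 to run ahead of the breaking of H6-C6. The path was expected to pass in two stages through one saddle point, proton movement and then hydride movement. The forecaster judged that the release of energy would pull the transition state toward the reactant side, but that two strong bonds to be broken and a cyclic array to be assembled should keep it central. The barrier was expected to be high, since the forecaster thought that a carbon-hydrogen bond would have to be cleaved in a neutral system with no catalyst and an unactivated alkene.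

Two conventions come before the numbers: the level is B3LYP-D3(BJ)/def2-SVP in the gas phase and the energies are given in electronic energy, unless something else is named; a barrier is counted from the complex of the two partners. For the bonds, by bond order is meant the Wiberg bond order in the IAO basis.

The place to look on the reactant side of the path is the pair of hydrogens, each still attached to its original atom and facing its alkene carbon. The calculation gives this state of the ring: 26% into the stretch of the path in which the bonds change, the electronic energy at B3LYP-D3(BJ)/def2-SVP in the gas phase stands at 16.4 kcal/mol above the complex of the two partners; C5-H6 is 1.73 Å long (bond order 0.09), C9-H1 is 1.76 Å long (0.09), H6-C6 is 1.11 Å long (0.84), H1-O1 is 0.99 Å long (0.76).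

The next question is where the saddle point stands. According to the calculation, the transition state comes at 55% of the stretch of the path in which the bonds change. On its position: the blind forecast that the transition state would be central holds: judged by how far the bond changes have come, the transition state is central. The climb comes out in the calculation as a barrier of 30.6 kcal/mol in electronic energy above the complex of the two partners at B3LYP-D3(BJ)/def2-SVP in the gas phase. A single-point energy on the same geometry gives a barrier of 38.3 kcal/mol in electronic energy above the complex of the two partners at ωB97M-V/def2-TZVP//B3LYP-D3(BJ)/def2-SVP in the gas phase. On the height: the blind forecast of 40.0 kcal/mol for the barrier in electronic energy above the complex of the two partners at B3LYP-D3(BJ)/def2-SVP in the gas phase came out 9.4 kcal/mol too high.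

What remains is the sequence of the two transfers. For the two new bonds to carbon, the calculation finds that along the path C9-H1 and C5-H6 change together. For the proton within its own transfer, at the transition state, H1-O1 and C9-H1 are about equally far along. On the sequence of proton and hydride: the blind forecast that C9-H1 would change before H6-C6 along the path stays open: the calculation does not settle it. On the shape of the path: the forecast that the path would run in two stages does not hold: the path runs in one stage.

At the product end, the thing to inspect is the same four contacts, now with the hydrogens on the carbon side. There the calculation gives the following: 99% into the stretch of the path in which the bonds change, the electronic energy at B3LYP-D3(BJ)/def2-SVP in the gas phase stands at -17.4 kcal/mol above the complex of the two partners; C5-H6 is 1.09 Å long (bond order 0.91), C9-H1 is 1.08 Å long (0.90), H6-C6 is 1.85 Å long (0.04), H1-O1 is 1.74 Å long (0.05).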